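The forecaster pictured one chain with two reacting parts. I write the step down as drawn: `F[C:3](/[CH:2]=[CH:8]/COC[CH:4]=[CH2:1])=[CH2:7]>>F[C:3]1=[CH:2][C@H:8]2COC[C@@H:4]2[CH2:1][CH2:7]1`. I read it atom by atom. C7 is double-bonded to C3, C3 carries the fluorine, C3 joins C2, and C2 is double-bonded to C8. That is a conjugated run of four carbons. C4 and C1 make a terminal double bond. A methylene, an oxygen and a second methylene link C8 to C4. Two bonds form: C8-C4 and C7-C1. C2-C3 rises to a double bond. C8-C2, C3-C7 and C4-C1 each drop to a single bond. The drawn product has a six-membered carbon ring fused to a five-membered ring that holds the oxygen. As drawn, from left to right, this step is an intramolecular Diels-Alder reaction.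

I turn to what the forecaster made of this. The forecaster reasoned that neither partner would be strongly polarized. It argued that the fluorine on C3 would offer no pairing with the plain vinyl group. The forecaster assumed that the tether would pay much of the entropy cost in advance. It expected the short tether to force some twisting into the approach. A trans arrangement should twist the tether more than a cis one. The forecaster concluded that the barrier would be that of an unactivated pair.

Then the lengths. The forecaster reasoned that the tether would pull C8 and C4 closer than the free terminal pair C7 and C1. It expected C8-C4 to be the more advanced bond. It expected C7-C1 to lag. The forecaster judged that both distances would sit between contact and a finished single bond. It concluded that the transition state would be central.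

I leave the reasoning there and go to the calculation. What follows is free energy (low modes after Grimme, 1 M) at ωB97M-V/def2-TZVP on geometries from B3LYP-D3(BJ)/def2-SVP in the gas phase, with each barrier counted from the minimum at the reactant end of the path, wherever nothing else is named. Height comes first. On the geometries optimised at B3LYP-D3(BJ)/def2-SVP, the saddle point's and those of the minima on both sides, the barrier in free energy (low modes after Grimme, 1 M) above the minimum at the reactant end of the path in the gas phase comes to 22.2 kcal/mol at B3LYP-D3(BJ)/def2-SVP, 26.9 kcal/mol at B3LYP/6-31G(d), 25.2 kcal/mol at M06-2X/6-311+G(d,p), 27.9 kcal/mol at ωB97X-D/def2-TZVP and 26.9 kcal/mol at ωB97M-V/def2-TZVP. The blind forecast of 28.0 kcal/mol for the barrier in free energy (low modes after Grimme, 1 M) above the minimum at the reactant end of the path at ωB97M-V/def2-TZVP//B3LYP-D3(BJ)/def2-SVP in the gas phase turned out 1.1 kcal/mol too high, which counts as a hit.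

The path itself is next: the path runs in one stage. For the whole step I note a reaction energy of -34.5 kcal/mol in free energy (low modes after Grimme, 1 M) between the minima at the two ends of the path at ωB97M-V/def2-TZVP//B3LYP-D3(BJ)/def2-SVP in the gas phase.

Now the new bonds at the saddle point. The optimised structure has C8-C4 measuring 2.17 Å at the transition state. The forecast of 2.18 Å for C8-C4 turned out 0.01 Å too long, which counts as a hit. The other forming bond shows C7-C1 measuring 2.32 Å. The forecast of 2.32 Å for C7-C1 turned out exactly right, which counts as a hit. In the finished ring I read C8-C4 measuring 1.53 Å at the product end of the path and C7-C1 measuring 1.54 Å.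

How far along is the whole change? Bond orders are Wiberg bond orders in the IAO basis and charges are IAO charges, at B3LYP-D3(BJ)/def2-SVP. The forming bonds carry a C8-C4 bond order of 0.35 at the transition state and a C7-C1 bond order of 0.36. In the old chain I find a C2-C3 bond order of 1.34, a C8-C2 bond order of 1.47 and a C3-C7 bond order of 1.48. The terminal double bond stands at a C4-C1 bond order of 1.52. At the transition state, C8-C4 and C7-C1 are about equally far along. On average the two forming bonds stand at 36% of their change in bond order at the transition state. The blind forecast that the transition state would be central does not hold: this is an early transition state.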